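`C[Si](C)(C)O[C:6]1=[C:2](C)[CH2:4][S@:7](=O)[O:3][CH2:1]1`

Two bonds must break, C4-S7 and C1-O3, and no bond has to be made between atoms not yet joined. The step as drawn is `C[Si](C)(C)O[C:6]1=[C:2](C)[CH2:4][S@:7](=O)[O:3][CH2:1]1>>C[Si](C)(C)O[C:6]([C:2](C)=[CH2:4])=[CH2:1].O=[S:7]=[O:3]`. The step drawn here, read from left to right, is a retro-hetero-Diels-Alder loss of sulfur dioxide from a sultine to a diene.

Take the left side. The ring has six atoms, C1, O3, S7, C4, C2 and C6 in that order round the ring, and C6 and C2 share its carbon-carbon double bond. C6 carries the oxygen of the trimethylsilyl ether, C2 carries a methyl group, and S7 carries a second oxygen outside the ring. C1 and C4 are the two methylene carbons, C1 bound to O3 and C4 bound to S7.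

Now the right side. C1, C6, C2 and C4 make up a chain of four carbons, the diene, with the ether oxygen still on C6 and the methyl group still on C2. S7 keeps its outer oxygen and O3, and these three atoms leave as sulfur dioxide. C2-C6 drops to a single bond, C4-C2 rises to a double bond, C6-C1 rises to a double bond, and O3-S7 rises to a double bond.

The drawing stops there, and what lies between its two sides comes from the calculation. What follows is electronic energy at B3LYP-D3(BJ)/def2-SVP in the gas phase wherever nothing else is named, with each barrier counted from the minimum at the reactant end of the path. This step's numbers are for its exo transition state, which lies above the endo one. Bond orders are Wiberg bond orders in the IAO basis and charges are IAO charges.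

Where along the way does the transition state lie? The transition state lies at 39% of the stretch of the path in which the bonds change.

How far have the bond changes come at that point? Judged by how far the bond changes have come at the transition state, 52% on average (under 40% early, over 60% late), the transition state is central; the per cent of the stretch says where it lies on the way, which is another measure. The path runs in one stage.

How high is the climb to this transition state? The calculation gives an 18.1 kcal/mol barrier in electronic energy above the minimum at the reactant end of the path at B3LYP-D3(BJ)/def2-SVP in the gas phase, and beside it stands a 24.8 kcal/mol barrier in electronic energy above the minimum at the reactant end of the path at ωB97M-V/def2-TZVP//B3LYP-D3(BJ)/def2-SVP in the gas phase.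

Two pairs of atoms carry the account from here: C4 with S7, and C1 with O3. What do these pairs show once the path has passed the transition state? At 49% of the stretch of the path in which the bonds change the electronic energy at B3LYP-D3(BJ)/def2-SVP in the gas phase is 17.1 kcal/mol above the minimum at the reactant end of the path, with C4-S7 at 2.35 Å (bond order 0.34), C1-O3 at 2.10 Å (0.27).

Which distances do C4-S7 and C1-O3 reach toward the close of the stretch? At 97% of that stretch the energy is 7.4 kcal/mol, with C4-S7 at 2.73 Å (bond order 0.11), C1-O3 at 2.70 Å (0.04). At 97% of that stretch the path is not yet at its end: the energy there lies 4.2 kcal/mol above the minimum at the product end of the path. The step as a whole comes with a reaction energy in electronic energy between the minima at the two ends of the path at B3LYP-D3(BJ)/def2-SVP in the gas phase that comes to 3.2 kcal/mol.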